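A: Here is the step as drawn: `C(F)(F)(CO[C@:4]([O-:2])(c1c(N)c(cnc1)NC(=O)C[C@H](C(C)C)NC(=O)[C@@H](N)C1CCCCC1)[NH2+:1]CCC)F.c1ccc[nH:10][c:6]1=[O:7]>>C(O[C@@:4](c1c(N)c(cnc1)NC(C[C@@H](NC([C@H](C1CCCCC1)N)=O)C(C)C)=O)([OH:2])[NH:1]CCC)C(F)(F)F.c1c[n:10][c:6](cc1)[OH:7]`. The forecaster thought at once that an ammonium nitrogen and an alkoxide oxygen on one carbon would be very costly in the gas phase.

B: Before we follow that thought, what is the step called?

A: In kind, the step is a proton relay via 2-pyridone that turns a zwitterionic tetrahedral adduct into the neutral form.

B: And what can anyone read off the drawing?

A: C4 carries both N1 and O2, with a formal plus on N1 and a formal minus on O2. H1 sits on N1, and H10 sits on N10 of the pyridone. O2-H10 and H1-O7 form, while N1-H1 and N10-H10 break. In the product the former H10 sits on O2 and the former H1 sits on O7.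

B: What height of barrier did the forecaster reason toward?

A: It pictured the pyridone as a bridge between the two charged sites. It argued that O2 would stay a powerful base in the gas phase and that N1 would be a strong acid. It reasoned that both transfers would have a large driving force and that little heavy-atom reorganisation would be needed. The forecaster concluded that these two points should fix the height of the barrier.

B: And what look did it foresee for the transition state?

A: The forecaster reasoned that the strongly basic O2 should pull H10 hard. It expected O2-H10 to be nearly formed at the transition state and somewhat stretched. It argued that O7 should become increasingly basic as the pyridone gave up H10. It expected N1-H1 to be stretched well past its normal length.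

B: Good. What kind of numbers do we have to set against that?

A: Both energies and geometries were produced by OrbMol v2, a neural network potential. To be exact on the energies, counting starts at the reactant-side minimum, in gas-phase electronic energy; in that minimum the molecules form a single complex.

B: How high is the barrier?

A: This step has a barrier that comes to 6.6 kcal/mol. The blind guess of 2.5 kcal/mol for the barrier turned out 4.1 kcal/mol too low. The start is one located arrangement of the partners, in one conformer, which need not be the lowest.

B: And the energy of the step as a whole?

A: The calculation arrives at a -1.5 kcal/mol reaction energy from start to end of the path, with the products together as one complex. At this level, and from complex to complex, the driving force is smaller than the forecaster expected.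

B: Now the proton H10. Where does it stand in each picture?

A: The reactant has an N10-H10 distance of 1.04 Å at the start of the path. The optimised saddle point has an N10-H10 separation of 1.35 Å in the transition state, alongside an O2-H10 distance of 1.14 Å in the transition state. The forecast of 1.10 Å for O2-H10 turned out 0.04 Å too short. The product has O2-H10 measuring 0.99 Å at the end of the path.

B: Is there a second measure for those two bonds?

A: Yes, and GFN2-xTB provided the Wiberg bond orders. The transition state shows a bond order of 0.51 for O2-H10 at the saddle point, beside a bond order of 0.36 for N10-H10.

B: What of the two carbon-oxygen bonds next to them?

A: In the same picture the computation returns a bond order of 1.12 for C4-O2, beside a bond order of 1.35 for O7-C6.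

B: That leaves the proton H1. What about its new partner, O7?

A: H1-O7 at the saddle, 1.37 Å, is longer than O2-H10, 1.14 Å. The product has H1-O7 at 1.00 Å in the path's last minimum.

B: And the bond orders around H1?

A: The computed transition state has a bond order of 0.28 for H1-O7 at the transition state, beside a bond order of 0.60 for N1-H1.

B: Finally, the length of the bond to N1?

A: The reactant has N1-H1 measuring 1.04 Å at the reactant end of the path, and the saddle point has N1-H1 at 1.15 Å at the saddle point. The forecast of 1.20 Å for N1-H1 turned out 0.05 Å too long. The potential mimics ωB97M-V with def2-TZVPD. One shift fitted to DFT on similar steps lowered the energy of the saddle point by three tenths of a kcal/mol. Electronic energies include no zero-point energy, while a hydrogen moves in this step.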